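The 2-furyl member: `N#C[C:2]1(C#N)[CH2:7][N:5]1c1ccco1>>N#C[C-:2](C#N)[N+:5](c1ccco1)=[CH2:7]`. The 4-(trifluoromethyl)phenyl member: `N#C[C:2]1(C#N)[CH2:7][N:5]1c1ccc(C(F)(F)F)cc1>>N#C[C-:2](C#N)[N+:5](c1ccc(C(F)(F)F)cc1)=[CH2:7]`. As drawn, from left to right, either reaction is a ring opening of an aziridine to an azomethine ylide.

What stays the same in both: the core of the reactant, an aziridine, a three-membered ring made of C2, C7 and N5. C2 is the ring carbon carrying two cyano groups, and as drawn these come through untouched. C7 is the ring methylene. N5 is the ring nitrogen, bonded to C2, to C7 and to one outside group. The change is also shared. C2-C7 breaks, and that opens the ring. N5-C7 rises to a double bond. No bond forms between atoms that were apart in the reactant. C2 and N5 stay joined by a single bond. Each product is an open-chain azomethine ylide: C7 is a terminal methylene double-bonded to N5, N5 has a formal plus charge, and C2 has a formal minus charge and keeps both cyano groups.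

The one group changed is that outside group on N5. It sits directly on a reacting atom, one bond away from the ring atom N5 and next to neither C2 nor C7. In the 2-furyl member it is a five-membered ring with one oxygen, attached to N5 through the ring carbon next to that oxygen. In the 4-(trifluoromethyl)phenyl member it is a benzene ring attached to N5, with the trifluoromethyl group para to the carbon bonded to N5. In both products this group is still on N5.

One set of geometries, from the gas phase, serves both media; every barrier below is an electronic energy at B3LYP-D3(BJ)/def2-SVP; the two barriers have the same kind of zero: the reactant at its lowest located minimum; no lower barrier is named where the two lie within 1.0 kcal/mol. The 2-furyl member's barrier stands at 26.7 kcal/mol and the 4-(trifluoromethyl)phenyl member's at 25.0 kcal/mol in the gas phase: the two lie 1.7 kcal/mol apart, and the 4-(trifluoromethyl)phenyl member has the lower barrier. The barriers in a conductor-like polarizable continuum model of acetonitrile are 24.1 kcal/mol for the 2-furyl member and 22.8 kcal/mol for the 4-(trifluoromethyl)phenyl member, a gap of 1.3 kcal/mol with the 4-(trifluoromethyl)phenyl member as the lower. From the gas phase to the conductor-like model of acetonitrile the 2-furyl member's barrier moves by -2.6 kcal/mol and the 4-(trifluoromethyl)phenyl member's by -2.2 kcal/mol; the gap between the two, counted as the 4-(trifluoromethyl)phenyl member's barrier less the 2-furyl member's, changes from -1.7 kcal/mol to -1.3 kcal/mol, by 0.4 kcal/mol. With 90 pairs of 50 reactions of this class counted, the sizes of the moves have these medians: 2.1 kcal/mol for a barrier, 0.2 kcal/mol for a gap; for eight of ten gaps the move is 0.4 kcal/mol or less; counted over the 16 pairs whose gap is called in the gas phase: the same order in the conductor-like model of acetonitrile in 14, the other order in none, too close to call in 2; this pair is one of those counted. Where a further pair of the class comes in, carry the gap over from the gas phase to the conductor-like model of acetonitrile unchanged and allow 0.4 kcal/mol, which covers eight cases of ten; the barriers themselves move at least twice as far: 2.1 kcal/mol in the median against 0.2 kcal/mol; how true the continuum model is lies outside these numbers. The gap of this pair moves by 0.4 kcal/mol, which lies within the 0.4 kcal/mol that covers eight cases of ten; the order of the two holds, with the 4-(trifluoromethyl)phenyl member the lower in the gas phase as in the conductor-like model of acetonitrile.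

How often such an estimate holds was counted on some computed cases of the class; for further cases it may hold less often.

Outside that comparison, on the same geometries, the more reliable ωB97M-V/def2-TZVP gives gas-phase barriers of 34.5 kcal/mol for the 2-furyl member and 33.2 kcal/mol for the 4-(trifluoromethyl)phenyl member.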